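Look at `CC[C:6](C)=[N+:3]=[N-:8].C[C:2]#[C:1]C(F)F>>CC[C@@:6]1(C)[N:3]=[N:8][C:1](C(F)F)=[C:2]1C`, and start with the bonds: C6-C2 forms, and N8-C1 forms. What has to give way for them? In the reactant, C6 is doubly bonded to N3, and in the product C6-N3 drops to a single bond. On the other partner, C2 and C1 are joined by a triple bond, and the product has a double bond between them. No bond is cut outright in the drawing. Which atoms carry what? C6 bears an ethyl and a methyl group, C2 bears a methyl group, and C1 bears a difluoromethyl group. N8 is the end nitrogen, and N3 is the one between it and C6. Now count round the product: C6, N3, N8, C1, C2 and back to C6, a ring of five atoms.

As drawn, from left to right, this step is a 1,3-dipolar cycloaddition of a diazo compound to an alkyne.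

You should know where the structures come from. The saddle point and the minima on both sides were optimised at B3LYP-D3(BJ)/def2-SVP, and at that saddle point the reacting atoms form a ring of five atoms. Every other level you meet here is a single point on those geometries. Two questions are open. How high is the barrier of this step? And how far does that number differ from level to level?

Unless the sentence names something else, read every energy as electronic energy at B3LYP-D3(BJ)/def2-SVP in the gas phase and every barrier as measured from the complex of the two partners.

Your starting value, from the level of the geometries, is a 15.6 kcal/mol barrier in electronic energy above the complex of the two partners at B3LYP-D3(BJ)/def2-SVP in the gas phase. What comes out when you take the energies again on those structures? The first single point yields a 16.2 kcal/mol barrier in electronic energy above the complex of the two partners at M06-2X/6-311+G(d,p)//B3LYP-D3(BJ)/def2-SVP in the gas phase. The second one brings a 14.1 kcal/mol barrier in electronic energy above the complex of the two partners at PBE0-D3(BJ)/def2-TZVP//B3LYP-D3(BJ)/def2-SVP in the gas phase. The third single point returns an 18.0 kcal/mol barrier in electronic energy above the complex of the two partners at ωB97X-D/def2-TZVP//B3LYP-D3(BJ)/def2-SVP in the gas phase.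

Now turn to the two ends of the path. What separates the minima? The level of the geometries puts a -51.4 kcal/mol reaction energy in electronic energy between the minima at the two ends of the path at B3LYP-D3(BJ)/def2-SVP in the gas phase on the step. In the same order as before, the calculation then has a -54.2 kcal/mol reaction energy in electronic energy between the minima at the two ends of the path at M06-2X/6-311+G(d,p)//B3LYP-D3(BJ)/def2-SVP in the gas phase. Next stands a -58.1 kcal/mol reaction energy in electronic energy between the minima at the two ends of the path at PBE0-D3(BJ)/def2-TZVP//B3LYP-D3(BJ)/def2-SVP in the gas phase. The third single point comes to a -55.0 kcal/mol reaction energy in electronic energy between the minima at the two ends of the path at ωB97X-D/def2-TZVP//B3LYP-D3(BJ)/def2-SVP in the gas phase.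

Back to the barrier, then. How far does each single point lie from your starting value? Keep the same order of levels. From B3LYP-D3(BJ)/def2-SVP to M06-2X/6-311+G(d,p)//B3LYP-D3(BJ)/def2-SVP the barrier, counted from the complex of the two partners, moves by 0.6 kcal/mol: the two values count as about the same; both barriers are in electronic energy in the gas phase. Take the second one: from B3LYP-D3(BJ)/def2-SVP to PBE0-D3(BJ)/def2-TZVP//B3LYP-D3(BJ)/def2-SVP the barrier, counted from the complex of the two partners, falls by 1.5 kcal/mol; both barriers are in electronic energy in the gas phase. And for the third, from B3LYP-D3(BJ)/def2-SVP to ωB97X-D/def2-TZVP//B3LYP-D3(BJ)/def2-SVP the barrier, counted from the complex of the two partners, rises by 2.4 kcal/mol; both barriers are in electronic energy in the gas phase.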